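Notes, groups first. In `c1ccc([N-:5][N+:9]#[CH:1])cc1` the phenyl ring sits on N5, which carries the formal negative charge. N9 carries the formal positive charge and is triple-bonded to C1, and C1 bears a hydrogen and no other group. The partner `OC[C:8]#[CH:6]` has its triple bond between C8 and C6: C8 bears the hydroxymethyl group, C6 a hydrogen.

N5 and C1 are the two ends of the chain, and each has to bond to one carbon of the triple bond. That can go two ways. The substituted carbon at carbon path joins C1 to C8 and N5 to C6: `c1ccc([N-:5][N+:9]#[CH:1])cc1.OC[C:8]#[CH:6]>>OC[c:8]1[cH:1][n:9][n:5](-c2ccccc2)[cH:6]1`, with `OC[c:8]1[cH:1][n:9][n:5](-c2ccccc2)[cH:6]1` on the product side. The substituted carbon at nitrogen path joins C1 to C6 and N5 to C8: `c1ccc([N-:5][N+:9]#[CH:1])cc1.OC[C:8]#[CH:6]>>OC[c:8]1[n:5](-c2ccccc2)[n:9][cH:1][cH:6]1`, with `OC[c:8]1[cH:6][cH:1][n:9][n:5]1-c1ccccc1` on the product side. Two bonds form on each path, and each product holds a five-membered ring. The hydroxymethyl-bearing C8 ends up between C1 and C6 in the one and between N5 and C6 in the other.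

From the structures alone, the forecaster reasoned that C1 would be the nucleophilic end of the dipole. It reasoned that the phenyl ring would dampen the frontier coefficient on N5. It thought that C6 would carry the larger coefficient in the accepting orbital, and that C6 would be the more exposed end. The forecaster argued that matching the two large coefficients would pair C1 with C6. It reasoned that the hydroxymethyl group on the rival path would stand at the shorter forming bond, and that its contact with the phenyl-bearing nitrogen on the other path would develop late. The forecaster judged that the substituent would be a small perturbation. The forecaster expected that the substituted carbon at nitrogen path would have the lower barrier.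

Here the level is ωB97M-V/def2-TZVP//B3LYP-D3(BJ)/def2-SVP in the gas phase, energies are told in electronic energy and a barrier is measured from the separated molecules, save where something else is named. Now the barriers themselves. The blind forecast that the substituted carbon at nitrogen path would have the lower barrier holds: the barrier in electronic energy above the separated molecules at ωB97M-V/def2-TZVP//B3LYP-D3(BJ)/def2-SVP in the gas phase on the substituted carbon at carbon path, 7.9 kcal/mol, is higher than that on the substituted carbon at nitrogen path, 4.2 kcal/mol. The blind forecast of 2.0 kcal/mol for the gap by which the substituted carbon at nitrogen path would lie below the other, both barriers taken in electronic energy above the separated molecules at ωB97M-V/def2-TZVP//B3LYP-D3(BJ)/def2-SVP in the gas phase, came out 1.7 kcal/mol too small, which counts as a hit.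

Next, the transition states, taken one path at a time. Bond orders are Wiberg bond orders in the IAO basis, at B3LYP-D3(BJ)/def2-SVP. The reacting atoms form a ring of five atoms, with 2.31 Å for C1-C8 and 2.44 Å for N5-C6 at the transition state of the substituted carbon at carbon path. In bond order terms, C1-C8 has covered 18% of the way to its product bond order, and N5-C6 has covered 14% of the way to its product bond order. C1-C8 and N5-C6 are about equally far along at the transition state of the substituted carbon at carbon path.

The other saddle point has 2.20 Å for C1-C6 and 2.71 Å for N5-C8 at the transition state of the substituted carbon at nitrogen path. In bond order terms, C1-C6 has covered 20% of the way to its product bond order, and N5-C8 has covered 10% of the way to its product bond order. The transition state is early in both paths.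

Setting the two paths side by side, the substituted carbon at nitrogen path is favoured over the substituted carbon at carbon path, of the paths computed, and the barrier in electronic energy above the separated molecules at ωB97M-V/def2-TZVP//B3LYP-D3(BJ)/def2-SVP in the gas phase of the substituted carbon at carbon path lies 3.7 kcal/mol above that of the substituted carbon at nitrogen path.

Reading the same two transition states at the level of the geometries, the barrier in electronic energy above the separated molecules at B3LYP-D3(BJ)/def2-SVP in the gas phase on the substituted carbon at nitrogen path, -3.0 kcal/mol, is lower than that on the substituted carbon at carbon path, 4.6 kcal/mol.

On the product side, the reaction energy in electronic energy between the separate, relaxed molecules of the two sides at ωB97M-V/def2-TZVP//B3LYP-D3(BJ)/def2-SVP in the gas phase on the substituted carbon at nitrogen path, -112.1 kcal/mol, is lower than that on the substituted carbon at carbon path, -110.6 kcal/mol.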